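The bonds to be made and broken stand in the labelled reaction `C[SiH:2](C)[O:4]/[CH:7]=[CH:6]\[C:1](c1ccc([N+](=O)[O-])cc1)=[O:3]>>C[SiH:2](C)[O:3]/[C:1](c1ccc([N+](=O)[O-])cc1)=[CH:6]\[CH:7]=[O:4]`: O3-Si2 is the one to make, O4-Si2 the one to break. As drawn, from left to right, this step is a 1,5-shift of a silyl group between the two oxygens of a silyl enol ether of a 1,3-dicarbonyl compound.

Read along the reactant, the reacting chain runs O4, C7, C6, C1, O3: three carbons with an oxygen at each end. O4 is a single-bonded oxygen between C7 and the silicon atom Si2. Si2 bears two methyl groups and one hydrogen, a dimethylsilyl group, and it keeps all three in the product. C7 bears one hydrogen and is joined by a double bond to C6, which also bears one hydrogen. Across that double bond, O4 and C1 stand cis as drawn. C1 is the carbonyl carbon of a ketone: it holds O3 by a double bond, C6 by a single bond, and a benzene ring as its third neighbour. That six-membered ring carries a nitro group on the ring carbon opposite the one bonded to C1.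

Beside O3-Si2 and O4-Si2, four bonds of the chain change order in the same step: C7-O4 rises to a double bond, C6-C7 drops to a single bond, C1-C6 rises to a double bond, and O3-C1 drops to a single bond. The product is new at both ends of the chain. C7 is now an aldehyde carbon, still bearing its hydrogen, while C1 now bears the silyloxy oxygen O3 and the benzene ring. Across the new double bond, O3 and C7 stand cis as drawn.

Gas phase, electronic energies, barriers from the reactant at its lowest located minimum; the geometries come from B3LYP-D3(BJ)/def2-SVP. Between B3LYP/def2-SVP and B3LYP-D3(BJ)/def2-SVP this step's barrier moves by -0.8 kcal/mol: from 8.8 kcal/mol to 8.0 kcal/mol. Over 96 steps of the class, computed alike, that change has a median of -0.3 kcal/mol; its middle eight tenths run from -0.8 kcal/mol to +0.4 kcal/mol: this step lies at the lower edge of that span. A small median move, -0.3 kcal/mol: what counts on a next step of this class computed alike is the allowance, 0.7 kcal/mol around the barrier at B3LYP/def2-SVP with the median added: it held in eight of ten or more of these steps. On this step itself 8.8 kcal/mol with the median added gives 8.5 kcal/mol, 0.5 kcal/mol from the 8.0 kcal/mol at B3LYP-D3(BJ)/def2-SVP: within that allowance; taken as it is, the barrier at B3LYP/def2-SVP misses that at B3LYP-D3(BJ)/def2-SVP by 0.8 kcal/mol; this step is one of the 96 steps counted.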